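`N#CC[C:1]([O:9][CH2:5][C:7]#[CH:2])=[CH2:6]`

Start with what hangs on the reacting atoms. C1 carries the cyanomethyl group, is double-bonded to the methylene end C6, and is joined to O9. O9 holds the propargyl arm: the methylene C5, then C7, then the terminal C2 with its one hydrogen. C6, C5 and C2 bear hydrogens and nothing else. The reaction as drawn is `N#CC[C:1]([O:9][CH2:5][C:7]#[CH:2])=[CH2:6]>>N#CC[C:1](=[O:9])[CH2:6][CH:2]=[C:7]=[CH2:5]`. As drawn, from left to right, this step is a propargyl Claisen-type [3,3]-sigmatropic rearrangement to an allene.

Comparing the two sides, C6-C2 forms and O9-C5 breaks. C1-O9 rises to a double bond, C5-C7 rises to a double bond, and C6-C1 drops to a single bond. The triple bond C7-C2 becomes a double bond of the allene. The right side thus has a ketone at C1 and an allene across C2, C7 and C5. The transition state has a ring of six atoms: C1, O9, C5, C7, C2 and C6.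

From these structures one would expect an ordinary barrier for an unactivated rearrangement. The forecaster reasoned that the cyano group sat too far away to conjugate with the forming carbonyl. The forecaster judged that the hydrogens on C6, C5 and C2 offered no way to lower the barrier. It also expected a cost in bending the linear alkyne toward the allene shape. The forecaster expected the trade of a carbon-oxygen single bond and a carbon-carbon double bond for a carbon-oxygen double bond and a carbon-carbon single bond to favour the ketone strongly. It expected the change from alkyne to allene to take back some of that. The net step should run clearly downhill.

Now for the energies: what follows is electronic energy at ωB97M-V/def2-TZVP on geometries from B3LYP-D3(BJ)/def2-SVP in the gas phase wherever nothing else is named, with each barrier counted from the reactant at its lowest located minimum. For this rearrangement the calculation arrives at a barrier in electronic energy above the reactant at its lowest located minimum at ωB97M-V/def2-TZVP//B3LYP-D3(BJ)/def2-SVP in the gas phase that comes to 30.4 kcal/mol. The blind forecast of 29.0 kcal/mol for the barrier in electronic energy above the reactant at its lowest located minimum at ωB97M-V/def2-TZVP//B3LYP-D3(BJ)/def2-SVP in the gas phase came out 1.4 kcal/mol too low, which counts as a hit.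

Change the starting point of the count and the same saddle point carries a barrier in electronic energy above the minimum at the reactant end of the path at ωB97M-V/def2-TZVP//B3LYP-D3(BJ)/def2-SVP in the gas phase that comes to 26.5 kcal/mol.

Now keep the geometries and change the method: the barrier in electronic energy above the reactant at its lowest located minimum in the gas phase, always with the saddle point and the minima on both sides as optimised at B3LYP-D3(BJ)/def2-SVP, comes to 25.8 kcal/mol at B3LYP-D3(BJ)/def2-SVP, 31.6 kcal/mol at M06-2X/def2-TZVP, 29.9 kcal/mol at ωB97X-D/6-311+G(d,p) and 30.4 kcal/mol at ωB97M-V/def2-TZVP. Set against the method that built those geometries, in electronic energy in the gas phase, the change from B3LYP-D3(BJ)/def2-SVP to M06-2X/def2-TZVP//B3LYP-D3(BJ)/def2-SVP raises the barrier, counted from the reactant at its lowest located minimum, by 5.8 kcal/mol. Beside that stands a second shift: in electronic energy in the gas phase, the change from B3LYP-D3(BJ)/def2-SVP to ωB97X-D/6-311+G(d,p)//B3LYP-D3(BJ)/def2-SVP raises the barrier, counted from the reactant at its lowest located minimum, by 4.1 kcal/mol.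

Solvent comes last: going from the gas phase to a conductor-like polarizable continuum model of acetonitrile at B3LYP-D3(BJ)/def2-SVP, in electronic energy, moves the barrier, counted from the reactant at its lowest located minimum, by 0.1 kcal/mol, which counts as about the same. Next, going from the gas phase to the SMD (solvation model based on density) continuum model of acetonitrile at B3LYP-D3(BJ)/def2-SVP, in electronic energy, moves the barrier, counted from the reactant at its lowest located minimum, by 0.4 kcal/mol, which counts as about the same. Then going from the gas phase to a conductor-like polarizable continuum model of toluene at B3LYP-D3(BJ)/def2-SVP, in electronic energy, moves the barrier, counted from the reactant at its lowest located minimum, by 0.0 kcal/mol, which counts as about the same. Finally, going from the gas phase to the SMD (solvation model based on density) continuum model of toluene at B3LYP-D3(BJ)/def2-SVP, in electronic energy, moves the barrier, counted from the reactant at its lowest located minimum, by 0.6 kcal/mol, which counts as about the same.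

The step ends in a reaction energy in electronic energy between the minima at the two ends of the path at ωB97M-V/def2-TZVP//B3LYP-D3(BJ)/def2-SVP in the gas phase that comes to -27.5 kcal/mol. The path also shows a reaction energy in electronic energy between the minima at the two ends of the path at B3LYP-D3(BJ)/def2-SVP in the gas phase that comes to -29.6 kcal/mol. The two sides have a reaction energy in electronic energy between the separate, relaxed molecules of the two sides at ωB97M-V/def2-TZVP//B3LYP-D3(BJ)/def2-SVP in the gas phase that comes to -24.0 kcal/mol. The blind forecast of -17.0 kcal/mol for the reaction energy in electronic energy between the separate, relaxed molecules of the two sides at ωB97M-V/def2-TZVP//B3LYP-D3(BJ)/def2-SVP in the gas phase came out 7.0 kcal/mol too high.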